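`C[C@:7]1([CH:9]=O)[CH:5]=[CH:2][CH:3]=[C:4]1c1ccc([N+](=O)[O-])cc1`

A: Start with the five-membered carbon ring. C7 carries a methyl group and a formyl group, whose carbon is C9. Its ring neighbour C4 carries a phenyl group with a nitro group para to the ring bond. C5 is the other ring neighbour of C7, C3 is the other ring neighbour of C4, and C2 lies between C3 and C5. In the reactant the ring double bonds are C4-C3 and C2-C5. The reaction as drawn is `C[C@:7]1([CH:9]=O)[CH:5]=[CH:2][CH:3]=[C:4]1c1ccc([N+](=O)[O-])cc1>>C[C:7]1=[CH:5][CH:2]=[CH:3][C@@:4]1(c1ccc([N+](=O)[O-])cc1)[CH:9]=O`.

B: Which bonds change between the two sides?

A: C9-C7 breaks and C9-C4 forms, so the formyl group moves to the ring carbon that holds the nitrophenyl group. C7 keeps its methyl group. C4-C3 and C2-C5 each drop to a single bond, while C7-C5 and C3-C2 each rise to a double bond.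

A: The step drawn here, read from left to right, is a [1,5]-sigmatropic shift of an acyl group around a cyclopentadiene ring.

B: Where do the structures of the path come from?

A: The saddle point and the minima on both sides were optimised at B3LYP-D3(BJ)/def2-SVP. Every other level is a single point on those geometries.

B: Then two things are open. How high is the barrier for this formyl shift at each level? And how far does each single point stand from the number at the level of the geometries?

A: What follows is electronic energy at B3LYP-D3(BJ)/def2-SVP in the gas phase wherever nothing else is named, with each barrier counted from the reactant at its lowest located minimum. The calculation finds a 17.5 kcal/mol barrier in electronic energy above the reactant at its lowest located minimum at B3LYP-D3(BJ)/def2-SVP in the gas phase.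

B: And with B3LYP-D3(BJ)/6-31G(d)?

A: This single point brings an 18.0 kcal/mol barrier in electronic energy above the reactant at its lowest located minimum at B3LYP-D3(BJ)/6-31G(d)//B3LYP-D3(BJ)/def2-SVP in the gas phase.

B: What about M06-2X/6-31G(d)?

A: The same saddle point carries a 16.9 kcal/mol barrier in electronic energy above the reactant at its lowest located minimum at M06-2X/6-31G(d)//B3LYP-D3(BJ)/def2-SVP in the gas phase.

B: What separates the two ends of the path, with the formyl group on C7 and then on C4?

A: The two minima give a reaction energy in electronic energy between the separate, relaxed molecules of the two sides at B3LYP-D3(BJ)/def2-SVP in the gas phase that comes to 4.9 kcal/mol. Next comes a reaction energy in electronic energy between the separate, relaxed molecules of the two sides at B3LYP-D3(BJ)/6-31G(d)//B3LYP-D3(BJ)/def2-SVP in the gas phase that comes to 5.3 kcal/mol. The third entry is a reaction energy in electronic energy between the separate, relaxed molecules of the two sides at M06-2X/6-31G(d)//B3LYP-D3(BJ)/def2-SVP in the gas phase that comes to 4.7 kcal/mol.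

B: Back to the barrier. What separates the first single point from the level of the geometries?

A: Going from B3LYP-D3(BJ)/def2-SVP to B3LYP-D3(BJ)/6-31G(d)//B3LYP-D3(BJ)/def2-SVP, in electronic energy in the gas phase, moves the barrier, counted from the reactant at its lowest located minimum, by 0.5 kcal/mol, which counts as about the same.

B: And the second single point?

A: Going from B3LYP-D3(BJ)/def2-SVP to M06-2X/6-31G(d)//B3LYP-D3(BJ)/def2-SVP, in electronic energy in the gas phase, moves the barrier, counted from the reactant at its lowest located minimum, by 0.6 kcal/mol, which counts as about the same.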